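How do I read this step, from its structures through to its barrier? Start with the reaction as drawn: `CC(C)(C)O[C:3](=[CH2:1])[CH-:5][N+:9]#[C:8]C>>CC(C)(C)O[C:3]1=[CH:5][N:9]=[C:8](C)[CH2:1]1`. In the reactant, C3 carries a tert-butoxy group through oxygen and is double-bonded to C1, a methylene end. Next to C3 stands C5, which bears one hydrogen and a formal negative charge. C5 is bonded to N9, which has a formal positive charge, and a triple bond joins that nitrogen to C8, the carbon bearing a methyl group. The step drawn here, read from left to right, is a 1,5-electrocyclisation of a C-vinyl nitrile ylide. The reacting ends are C1 and C8, and C8-C1 forms. C3-C1 drops to a single bond, and C5-C3 rises to a double bond. The product is a neutral five-membered ring of four carbons and one nitrogen. In it, C1 is a ring methylene joined to C3 and C8, and C8 bears its methyl group, the new bond to C1 and a double bond to nitrogen. B3LYP-D3(BJ)/def2-SVP, gas phase, for energies, geometries and harmonic frequencies alike; in this class one molecule passes through the saddle point, and both barriers count from the reactant at its lowest located minimum. At absolute zero the vibrations still hold energy, the zero-point energy; its change up to the saddle point corrects the electronic barrier. With zero-point energy the barrier of this step reads 14.0 kcal/mol, in electronic energy 14.5 kcal/mol: they differ by the correction, -0.5 kcal/mol. 73 of this class's steps give a median correction of -0.5 kcal/mol; their middle four fifths span -0.6 kcal/mol to -0.3 kcal/mol; the step told here lies inside that range. Taking 0.5 kcal/mol off the electronic barrier of each of these steps gave the one with zero-point energy to within 0.2 kcal/mol in at least four cases in five: the margin to keep. Applied here the rule yields 14.0 kcal/mol, the calculation 14.0 kcal/mol; that leaves 0.0 kcal/mol, which is inside the margin.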